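`N#C[C:7]#[CH:2].C[S:3][OH:9]`

A cyano group sits on C7 of the alkyne, next to the terminal carbon C2, which carries one hydrogen; a methyl group sits on S3 of the sulfenic acid, and O9 carries H9: `N#C[C:7]#[CH:2].C[S:3][OH:9]>>C[S@:3]([C:7](C#N)=[CH2:2])=[O:9]`. As drawn, from left to right, this step is a syn addition of a sulfenic acid to an alkyne over five centres, giving the vinyl sulfoxide. O9-H9 breaks, and H9 ends on C2 as the new C2-H9 bond. The other new bond, C7-S3, links the sulfur to the internal alkyne carbon. C2-C7, a triple bond in the alkyne, is a double bond in the product, and S3-O9 rises to a double bond. The product has C2 as a methylene end bearing two hydrogens, and S3, which bears the methyl group, C7 and O9, is a stereocentre as drawn. The geometries come from B3LYP-D3(BJ)/def2-SVP; the barriers, electronic energies in the gas phase, count from the separated molecules. This step's barrier reads 5.1 kcal/mol at B3LYP-D3(BJ)/def2-SVP and 6.2 kcal/mol at B3LYP-D3(BJ)/def2-TZVP, a move by +1.1 kcal/mol. In its class 338 steps are computed alike, median move +1.7 kcal/mol; eight of ten are found in the span from +1.2 kcal/mol to +2.8 kcal/mol: this step lies under the lower end of that span. Take the barrier at B3LYP-D3(BJ)/def2-SVP of a next step computed alike and add the median of its class; the barrier at B3LYP-D3(BJ)/def2-TZVP should lie within 1.1 kcal/mol of that: in eight of ten cases or more a counted step stayed within the allowance. Taken as it is, this step's barrier at B3LYP-D3(BJ)/def2-SVP misses the one at B3LYP-D3(BJ)/def2-TZVP by 1.1 kcal/mol; counting the median in, the sum is 6.8 kcal/mol, the distance 0.6 kcal/mol: within the allowance; the allowance is the greater distance from the median to an end of the span, so a step past the end nearer the median may still lie within it. This step is one of the 338 steps counted.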